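Let us start with what is drawn. The diene `[CH2:6]=[CH:7]/[CH:3]=[CH:9]/SC` carries a methylthio group on C9, and its other terminus, C6, is a plain methylene end. The alkene partner `O=C/[CH:1]=[CH:4]/C(F)(F)F` has the aldehyde group on C1 and the trifluoromethyl group on C4. C6-C1 forms and C9-C4 forms, which closes a ring. C7-C3 rises to a double bond, while C6-C7, C3-C9 and C1-C4 each drop to a single bond. In the product `CS[C@@H]1C=CC[C@@H](C=O)[C@@H]1C(F)(F)F` the methylthio, trifluoromethyl and aldehyde groups stand on three neighbouring ring carbons. At the saddle point the reacting atoms form a ring of six atoms, and the path we look at is the exo one with the aldehyde carbonyl group s-cis to the reacting C1-C4 double bond.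

What would one say about the energies with nothing but this drawing? The forecaster reasoned that the sulfur group pushes electron density toward the distant diene terminus, and it reasoned that the two groups on the alkene pull density away. The forecaster expected this polarisation to bring the barrier down against an unactivated pair. It also expected the exo, s-cis arrangement to cost something. For the reaction energy the forecaster argued that two pi bonds are traded for two sigma bonds, and it thought that the neighbouring substituents would take a little of that gain back.

Now we need a convention before any energy goes on the board: unless something else is named, an energy here is an electronic energy at ωB97M-V/def2-TZVP on geometries from B3LYP-D3(BJ)/def2-SVP in the gas phase, and a barrier is counted from the separated molecules. With that fixed, we write down a 15.1 kcal/mol barrier in electronic energy above the separated molecules at ωB97M-V/def2-TZVP//B3LYP-D3(BJ)/def2-SVP in the gas phase. On this height, the blind forecast of 15.0 kcal/mol for the barrier in electronic energy above the separated molecules at ωB97M-V/def2-TZVP//B3LYP-D3(BJ)/def2-SVP in the gas phase was 0.1 kcal/mol too low, which counts as a hit. The two sides of the equation are separated by a -45.4 kcal/mol reaction energy in electronic energy between the separate, relaxed molecules of the two sides at ωB97M-V/def2-TZVP//B3LYP-D3(BJ)/def2-SVP in the gas phase. The blind forecast of -37.0 kcal/mol for the reaction energy in electronic energy between the separate, relaxed molecules of the two sides at ωB97M-V/def2-TZVP//B3LYP-D3(BJ)/def2-SVP in the gas phase was 8.4 kcal/mol too high.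

From where do we count? The two partners form a complex on the way in, and from that zero the same saddle point shows an 18.9 kcal/mol barrier in electronic energy above the complex of the two partners at ωB97M-V/def2-TZVP//B3LYP-D3(BJ)/def2-SVP in the gas phase. At the geometry's own level, counted from the complex of the two partners the barrier in electronic energy at B3LYP-D3(BJ)/def2-SVP in the gas phase is 7.6 kcal/mol higher than counted from the separated molecules. The depth of the complex is no sharp number here: in a double-zeta basis close partners borrow each other's basis functions, and that lowers both the complex and the transition state by a few kcal/mol against the separated molecules.

Next we freeze the geometries and change the level. For the other basis set, in electronic energy in the gas phase, the change from B3LYP-D3(BJ)/def2-SVP to B3LYP-D3(BJ)/6-31G(d)//B3LYP-D3(BJ)/def2-SVP moves the barrier, counted from the separated molecules, by 0.2 kcal/mol, which counts as about the same. For the other hybrid functional, in electronic energy in the gas phase, the change from B3LYP-D3(BJ)/def2-SVP to PBE0-D3(BJ)/def2-SVP//B3LYP-D3(BJ)/def2-SVP lowers the barrier, counted from the separated molecules, by 1.9 kcal/mol. For the remaining level on our board, in electronic energy in the gas phase, the change from B3LYP-D3(BJ)/def2-SVP to ωB97X-D/def2-TZVP//B3LYP-D3(BJ)/def2-SVP raises the barrier, counted from the separated molecules, by 10.7 kcal/mol.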